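`C/[N:4]=[N:6]\[CH2:7][CH:3](C)[OH:9]`

I start with the bonds. N4-H9 forms. O9-H9 breaks. C3-C7 breaks. That is what the drawn structures demand when `C/[N:4]=[N:6]\[CH2:7][CH:3](C)[OH:9]` falls apart into `C[CH:3]=[O:9]` and `C[NH:4][N:6]=[CH2:7]`.

I walk the chain. O9 carries H9 and sits on C3. C3 is joined to C7, C7 to N6, N6 to N4. N4 carries a methyl group and has room for the former H9. I count the reacting atoms: H9, O9, C3, C7, N6, N4. At the saddle point these form a ring of six atoms.

Now the bonds that stay but change. C3-O9 rises to a double bond, which gives the carbonyl fragment. C7-N6 rises to a double bond. N6-N4 drops to a single bond. One molecule becomes two, all in the same step.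

The saddle point and the minima on both sides were optimised at B3LYP-D3(BJ)/def2-SVP. Every other level is a single point on those geometries. What do I want to know? How high is the barrier at the geometry's own level? What do the other two levels give? Which way does each number move, and by how much?

I fix the convention: energies are given in electronic energy at B3LYP-D3(BJ)/def2-SVP in the gas phase, unless something else is named, and a barrier is counted from the minimum at the reactant end of the path.

The barrier comes next. The calculation gives a barrier in electronic energy above the minimum at the reactant end of the path at B3LYP-D3(BJ)/def2-SVP in the gas phase that comes to 36.0 kcal/mol. I take the other levels one by one. The calculation then gives a barrier in electronic energy above the minimum at the reactant end of the path at M06-2X/def2-TZVP//B3LYP-D3(BJ)/def2-SVP in the gas phase that comes to 42.4 kcal/mol. For the third level it gives a barrier in electronic energy above the minimum at the reactant end of the path at ωB97M-V/def2-TZVP//B3LYP-D3(BJ)/def2-SVP in the gas phase that comes to 43.8 kcal/mol.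

Now the two ends of the path. The calculation gives a reaction energy of -5.7 kcal/mol in electronic energy between the minima at the two ends of the path at B3LYP-D3(BJ)/def2-SVP in the gas phase. Next it gives a reaction energy of 1.1 kcal/mol in electronic energy between the minima at the two ends of the path at M06-2X/def2-TZVP//B3LYP-D3(BJ)/def2-SVP in the gas phase. Then it gives a reaction energy of 0.7 kcal/mol in electronic energy between the minima at the two ends of the path at ωB97M-V/def2-TZVP//B3LYP-D3(BJ)/def2-SVP in the gas phase.

What remains is the move of the barrier away from the geometry's own level. By the calculation, going from B3LYP-D3(BJ)/def2-SVP to M06-2X/def2-TZVP//B3LYP-D3(BJ)/def2-SVP, in electronic energy in the gas phase, raises the barrier, counted from the minimum at the reactant end of the path, by 6.4 kcal/mol. In the same way, going from B3LYP-D3(BJ)/def2-SVP to ωB97M-V/def2-TZVP//B3LYP-D3(BJ)/def2-SVP, in electronic energy in the gas phase, raises the barrier, counted from the minimum at the reactant end of the path, by 7.8 kcal/mol.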